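Let's start with what you can read off the drawing. In `[CH:5]#[N+:2][S-:3]` you have a chain of three atoms: C5 at one end carries a hydrogen and a triple bond to N2, N2 in the middle carries the positive formal charge, and S3 at the other end carries the negative one. In `CC[C:9](C=O)=[CH2:1]` the double bond runs between C1 and C9. C1 is a methylene end with two hydrogens. C9 carries two groups, an ethyl group and a formyl group. The formyl carbon is bonded directly to C9. Here is the whole reaction as drawn: `[CH:5]#[N+:2][S-:3].CC[C:9](C=O)=[CH2:1]>>CC[C@@:9]1(C=O)[S:3][N:2]=[CH:5][CH2:1]1`.

As drawn, from left to right, this step is a 1,3-dipolar cycloaddition of a nitrile sulfide to an alkene.

Read the two sides against each other. Two bonds form, C5-C1 and S3-C9, and they join the ends of the chain to the ends of the double bond. C1-C9 drops to a single bond. C5-N2 is drawn triple on the left and double on the right. The product holds a five-membered ring of three carbons, one nitrogen and one sulfur, with the ethyl and formyl groups both on the ring carbon bonded to sulfur. Three things stay open, and we take them one at a time as we walk along the path.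

Two conventions come in here. What follows is electronic energy at B3LYP-D3(BJ)/def2-SVP in the gas phase wherever nothing else is named, with each barrier counted from the complex of the two partners. By bond order is meant the Wiberg bond order in the IAO basis.

Keep your eye on the pair C5 and C1 and the pair S3 and C9. 1% into the stretch of the path in which the bonds change, the electronic energy at B3LYP-D3(BJ)/def2-SVP in the gas phase stands at 4.1 kcal/mol above the complex of the two partners; C5-C1 is 2.65 Å long (bond order 0.07), S3-C9 is 3.14 Å long (0.04).

Where does the transition state lie on this path? The transition state lies at 22% of the stretch of the path in which the bonds change. Judged by how far the bond changes have come, the transition state is early. And how high is it? The calculation gives a 6.7 kcal/mol barrier in electronic energy above the complex of the two partners at B3LYP-D3(BJ)/def2-SVP in the gas phase. Beside it stands an 11.0 kcal/mol barrier in electronic energy above the complex of the two partners at ωB97M-V/def2-TZVP//B3LYP-D3(BJ)/def2-SVP in the gas phase.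

Now to the two new bonds, C5-C1 and S3-C9. Do they form together, or one after the other? Along the path S3-C9 lags behind C5-C1. Put on the path's own scale, C5-C1 reaches half of its change at 34% of the stretch of the path in which the bonds change, and S3-C9 reaches half of its change at 54% of that stretch.

Go on to the close of the stretch and read C5-C1 and S3-C9 once more. 100% into the stretch of the path in which the bonds change, the electronic energy at B3LYP-D3(BJ)/def2-SVP in the gas phase stands at 33.9 kcal/mol below the complex of the two partners; C5-C1 is 1.51 Å long (bond order 1.00), S3-C9 is 2.07 Å long (0.81). The point at 100% of that stretch is not the path's end: its energy stands 5.6 kcal/mol above the minimum at the product end of the path. For the step as a whole, you have a reaction energy of -39.5 kcal/mol in electronic energy between the minima at the two ends of the path at B3LYP-D3(BJ)/def2-SVP in the gas phase. On the same geometries the more reliable ωB97M-V/def2-TZVP gives this step a reaction energy of -47.7 kcal/mol.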